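`COc1cccc([C:1]2=[C:8](C)[CH2:9][S@@:5](=O)[O:7][CH2:2]2)c1`

A meta-methoxyphenyl group sits on C1 and a methyl group on C8, the two carbons of the ring double bond, in the reaction `COc1cccc([C:1]2=[C:8](C)[CH2:9][S@@:5](=O)[O:7][CH2:2]2)c1>>COc1cccc([C:1]([C:8](C)=[CH2:9])=[CH2:2])c1.O=[S:5]=[O:7]`. The step drawn here, read from left to right, is a retro-hetero-Diels-Alder loss of sulfur dioxide from a sultine to a diene. The reactant is a six-membered ring that runs through C1, C8, C9, S5, O7 and C2. C1 is bonded to C2 as well as to C8 and its methoxyphenyl group, and C8 is bonded to C9 as well as to C1 and its methyl group. C9 and C2 are both methylene carbons, each with two hydrogens. C9 is bonded to the sulfur S5, while C2 is bonded to the ring oxygen O7. S5 and O7 are neighbours in the ring, and S5 also carries a doubly bonded oxygen outside the ring and is drawn with a defined configuration. The product side holds two separate molecules. One is an open-chain diene with the carbon chain C2, C1, C8, C9, in which C2 and C9 are the methylene ends, and the methoxyphenyl and methyl groups stand on the two inner carbons. The other is sulfur dioxide, in which S5 is bonded to O7 and to the oxygen from outside the ring. Two bonds break, C9-S5 and C2-O7. C9-C8 rises to a double bond. C1-C2 rises to a double bond. C8-C1 drops to a single bond. O7-S5 rises to a double bond. Electronic energies in the gas phase are used throughout; both levels are run on one set of geometries, from B3LYP-D3(BJ)/def2-SVP; a reaction energy is the difference between the separate, relaxed molecules of the two sides. This step's reaction energy reads 17.3 kcal/mol at B3LYP-D3(BJ)/def2-SVP and 6.8 kcal/mol at B3LYP-D3(BJ)/def2-TZVP, a shift of -10.5 kcal/mol. In this class, with 326 steps counted, the same change of level shifts the reaction energy by -10.8 kcal/mol in the median, by -11.6 kcal/mol to -10.1 kcal/mol in eight of ten; this step is among those counted and lies inside that span. With a further step of this class in hand, the estimate of the reaction energy at B3LYP-D3(BJ)/def2-TZVP is the value at B3LYP-D3(BJ)/def2-SVP less 10.8 kcal/mol, usually to within 0.8 kcal/mol, that span's farthest reach from its median; what the margin covers is the shift's spread among the counted steps, not the error of either level. This step by the rule: 17.3 kcal/mol less 10.8 kcal/mol comes to 6.5 kcal/mol; at B3LYP-D3(BJ)/def2-TZVP the calculation gives 6.8 kcal/mol, 0.3 kcal/mol away, inside the margin.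

How often such an estimate holds was counted on some computed cases of the class; for further cases it may hold less often.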